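`C[C:6](C)=[CH2:7].C[C:2](=[O:9])[O:5][OH:8]>>C[C:6]1(C)[CH2:7][O:8]1.C[C:2]([OH:9])=[O:5]`

`C[C:6](C)=[CH2:7].FC(F)(F)[C:2](=[O:9])[O:5][OH:8]>>C[C:6]1(C)[CH2:7][O:8]1.FC(F)(F)[C:2]([OH:9])=[O:5]`

One class holds both reactions shown: taken from left to right as drawn, either one is an epoxidation of an alkene by a peracid (the Prilezhaev reaction).

Same in the methyl member and the trifluoromethyl member: the alkene on the left-hand side, with the double bond C7-C6, two methyl groups on C6 and a methylene end at C7. Its partner on that side is a peracid, with the chain C2, O5, O8, H8 and with O9 double-bonded to C2. The right-hand side holds an epoxide, a three-membered ring, and a carboxylic acid. Three bonds are new there: C7-O8 forms, C6-O8 forms, H8-O9 forms. Two are gone: O8-H8 breaks, O8-O5 breaks. Also, C7-C6 drops to a single bond, C2-O9 drops to a single bond, and O5-C2 rises to a double bond. The one group that changes from member to member is the one on C2: a methyl group in the methyl member, a trifluoromethyl group in the trifluoromethyl member. It sits directly on C2 on each side, an atom whose bonds change, in the peracid on the left and in the carboxylic acid on the right. On the left, C2 and O5 lie between this group and O8. On the right, it stands in a separate molecule from the ring atoms C6, C7 and O8, and the epoxide is identical for the two members.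

A difference of 1.0 kcal/mol or less is too close to call; above that, the lower reaction energy is the more negative or less positive one; at neither level is a structure relaxed again: reactants and products stand as optimised at B3LYP-D3(BJ)/def2-SVP; for both members the reaction energy is taken between the separate, relaxed molecules of the two sides, right-hand side less left-hand side; what is compared throughout is the electronic reaction energy in the gas phase. At B3LYP-D3(BJ)/def2-SVP, -49.0 kcal/mol is computed as the reaction energy of the methyl member, -52.6 kcal/mol as that of the trifluoromethyl member; the difference comes to 3.6 kcal/mol, and the lower value belongs to the trifluoromethyl member. The methyl member has a reaction energy of -46.4 kcal/mol at B3LYP-D3(BJ)/def2-TZVP, the trifluoromethyl member one of -49.8 kcal/mol: a difference of 3.4 kcal/mol, and the trifluoromethyl member lies lower. Run the trifluoromethyl member's reaction forwards and the methyl member's backwards, on paper: the energy of that exchange is the trifluoromethyl member's reaction energy less the methyl member's. The shifts from B3LYP-D3(BJ)/def2-SVP to B3LYP-D3(BJ)/def2-TZVP are +2.6 kcal/mol (the methyl member) and +2.8 kcal/mol (the trifluoromethyl member); the difference between the two changes by 0.2 kcal/mol, from -3.6 kcal/mol to -3.4 kcal/mol. For 570 pairs from 412 reactions of the class, a pair's difference changes by a median of 0.2 kcal/mol, against 2.9 kcal/mol for a reaction energy alone, both as sizes; in eight pairs out of ten the change is 0.5 kcal/mol or less; a lower member is named at B3LYP-D3(BJ)/def2-SVP in 314 pairs; at B3LYP-D3(BJ)/def2-TZVP that member stays lower in 302, gives way in none, and the call is too close in 12; this pair is part of that count. For a pair of the class that was not counted, carry the difference at B3LYP-D3(BJ)/def2-SVP over unchanged; eight times out of ten the difference at B3LYP-D3(BJ)/def2-TZVP lies within 0.5 kcal/mol of that; in 302 of the 314 ranked pairs the lower member stays the same; one reaction energy alone shifts by 2.9 kcal/mol in the median, at least double the 0.2 kcal/mol of a difference; the counts compare one setting with the other and give no verdict on either level. This pair: a change of 0.2 kcal/mol in the difference, within the 0.5 kcal/mol that covers eight pairs in ten; and the trifluoromethyl member keeps the lower reaction energy from B3LYP-D3(BJ)/def2-SVP to B3LYP-D3(BJ)/def2-TZVP.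

How often such an estimate holds was counted on some computed cases of the class; for further cases it may hold less often.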